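`C=[C:1]([NH:5]N)[C:2](C)(C)[CH:8]=O`

The forecaster thought first of a four-membered ring of reacting atoms, made up of C1, C2, C8 and N5. The structures themselves say what has to change. In the reactant `C=[C:1]([NH:5]N)[C:2](C)(C)[CH:8]=O`, C1 bears the hydrazine nitrogen N5 and is bonded to C2, and C2 bears two methyl groups and the formyl carbon C8. In the products `C=[C:1]=[C:2](C)C` and `N[NH:5][CH:8]=O`, N5-C8 is a new bond. C2-C8 breaks, and N5-C1 breaks as well. C2-C1 rises to a double bond, the second one of the cumulated pair in the hydrocarbon product.

The forecaster reasoned that two sigma bonds would have to be given up for one sigma bond and one pi bond, all inside a small ring, and it expected a high barrier for that reason. It thought that the lone pair on N5 should help by attacking the carbonyl carbon C8, and that the neighbouring amino nitrogen should sharpen this attack. On the other side, the forecaster judged the cumulated diene to be a costly product, and it expected the loss of the bond between the vinylic carbon and nitrogen to be expensive. For the geometry, the forecaster expected C2-C8 to be clearly stretched at the saddle point. It expected N5-C1 to be lengthened substantially too, though it thought this the stronger of the two bonds. The forecaster argued that a step costing energy, with both breaking bonds stretched beyond their normal lengths, should have a late transition state.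

The energies are electronic energies at B3LYP-D3/TZVP in the gas phase, each side as the set optimised it, each molecule on its own: the energies and the saddle point come from the RGD1 data set, which assigned the saddle point to this reaction with a trained classifier and reports no path followed from it at a DFT level. Ours are the bond orders (Wiberg, IAO basis) and the IAO charges, at B3LYP-D3(BJ)/def2-SVP on the set's geometries.

The geometry of the four-membered ring comes before the energies. The optimised saddle point has a C2-C8 distance of 2.07 Å at the transition state. For this bond, the forecast of 2.00 Å for C2-C8 was 0.07 Å too short, which counts as a hit. The bond from nitrogen to the vinylic carbon is next, and here the calculation finds an N5-C1 distance of 1.95 Å. The forecast of 1.90 Å for N5-C1 was 0.05 Å too short, which counts as a hit. The new bond appears in the same structure with an N5-C8 distance of 1.52 Å.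

The bond orders describe the same picture in another currency. Among the bonds of the ring one finds N5-C8 with a bond order of 0.85 and C2-C1 with a bond order of 1.32. For the two breaking bonds, the bond order of C2-C8 at the transition state, 0.37, and that of N5-C1, 0.41, are about the same. Expressed as shares of each bond's change between reactant and products, N5-C8 stands at 68% of its change in bond order at the transition state, C2-C8 stands at 61% of its change in bond order, and N5-C1 stands at 62% of its change in bond order. In summary of these shares, the three forming and breaking bonds have made 64% of their change in bond order on average. On the character of the saddle point, the blind forecast that the transition state would be late holds: the saddle point is late.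

The energies remain. Between the reactant and the two products the calculation gives a 12.1 kcal/mol reaction energy. The back reaction, formylhydrazine adding to the allene, has a reverse barrier above the separate products that comes to 49.9 kcal/mol. In the forward direction the computed result is a barrier above the reactant that comes to 61.9 kcal/mol. Against that figure, the blind forecast of 74.0 kcal/mol for the barrier was 12.1 kcal/mol too high.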